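Begin with what stays the same: every bond on one side of the step is there on the other, and the drawing at the end is the drawing at the start. In each the step is a biaryl-type turn through the plane. What you watch is a single bond between two ring systems, turning while the rest of each molecule rides along. Both energies and geometries were computed with OrbMol v2, a neural network potential.

Take `[cH:4]1[nH]c2cc(c(C)[cH:6][c:7]2[c:1]1-[c:2]1[n:3]cnc2cc(c(OC)c[c:5]12)OC)F`, compound P. Here C1 of an indole is bonded to C2 of a quinazoline with a pair of methoxy groups on its benzene ring, while the benzene ring of the indole holds a fluorine and a methyl group. What sits beside the axis? Of the four atoms beside the axis of compound P, C4 bears a hydrogen, C7 belongs to a fused ring, N3 is bare and C5 belongs to a fused ring. In the flat form of compound P C7 lines up with N3, and C4 with C5. At the transition state the twist about C1-C2 of compound P comes to 0°; it is about 35° at the start and about 35° at the end. At the transition state, where C7 of compound P meets N3, H6···N3 is down to 2.33 Å.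

Now look at `Nc1nc2[C@H](C)CC[CH2:9][c:10]2[c:11](-[c:14]2[c:8]3ccccc3cc[cH:13]2)[n:12]1`, compound Q. Its pyrimidine carries an amino group on the carbon between the ring nitrogens and is fused to a saturated carbon ring with a methyl group, and C11 of that pyrimidine is bonded to C14 of a naphthalene. Around C11-C14 of compound Q, N12 is bare, C10 belongs to a fused ring, C13 bears a hydrogen and C8 belongs to a fused ring. In the flat form of compound Q C10 lines up with C13, and N12 with C8. The twist about C11-C14 of compound Q moves from about 70° through 4° in the transition state to about 75°. At the saddle point, where C10 of compound Q meets C13, H9···H13 is down to 1.84 Å.

Then comes `c1c[c:16]2[c:23]([cH:19]ccc2cc1)-[n:21]1[n:20]cc2C[C@@H](C(O)=O)C[CH2:18][c:22]21`, compound R. A pyrazole is fused to a saturated carbon ring with a carboxylic acid, and N21 of the pyrazole, bonded to N20, is also bonded to C23 of a naphthalene. Around N21-C23 of compound R, C16 belongs to a fused ring, C19 bears a hydrogen, C22 belongs to a fused ring and N20 is bare. In the flat form of compound R C22 lines up with C19, and N20 with C16. The angle between the two ring planes of compound R reads 5° at the saddle, against about 65° at the start and about 80° at the end. At the saddle point, where C22 of compound R meets C19, H18···H19 is down to 1.85 Å.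

The potential stands in for ωB97M-V/def2-TZVPD. You have seen all three drawings, so how do the barriers rank? Numbers mean gas-phase electronic energy, counted from the first minimum. Your first climb ends at a saddle point 3.2 kcal/mol above the start for compound P. The next drawing gives a saddle point 15.4 kcal/mol above the start for compound Q, and the last gives a saddle point 10.1 kcal/mol above the start for compound R. A single starting conformer stands behind each barrier. End minus start of compound P is 0.0 kcal/mol, too little to call one the lower. End minus start of compound Q comes to 0.5 kcal/mol, and the two count as level. The end minus the start of compound R comes to 0.2 kcal/mol, and the two count as level. The barriers rise in the order compound P, compound R, compound Q.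

Look back at the drawings: compound P carries an indole, compounds Q and R each carry a naphthalene, and the axis of compound R starts from a nitrogen. These are different molecules, so a gap in barrier need not come from the axis alone. Now trace the path itself from start to end. Each molecule has one located saddle point here, and others may exist.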